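On seeing `C1CCC(/[CH:3]=[S+:4]/[O-:8])C1.FC(F)(F)[C:6]#[C:9]C(F)(F)F>>FC(F)(F)[C:6]1=[C:9](C(F)(F)F)[O:8][S:4][C@H:3]1C1CCCC1`, the forecaster thought of the two trifluoromethyl groups on the triple bond, and it reasoned that they should strongly lower the empty orbitals of the alkyne.

As drawn, from left to right, this step is a 1,3-dipolar cycloaddition of a sulfine (a thiocarbonyl oxide) to an alkyne.

Partner A is `[O-:8]/[S+:4]=[CH:3]/C1CCCC1`, which bears C3, S4 and O8, and partner B is `FC(F)(F)[C:6]#[C:9]C(F)(F)F`, which bears C6 and C9. In partner A, S4 stands between C3 and O8, with a formal positive charge on S4 and a formal negative charge on O8. C3 carries one hydrogen and the cyclopentyl ring. In partner B, C6 and C9 each carry one trifluoromethyl group, and the two ends of the alkyne are alike. As drawn, C3-C6 forms, O8-C9 forms, and C3-S4 drops to a single bond. The triple bond C6-C9 becomes a ring double bond, and the product is a five-membered ring of C3, S4, O8, C9 and C6, with the cyclopentyl ring still on C3.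

The forecaster reasoned that the sulfine would act as the electron donor and the alkyne as the acceptor. It reasoned that the donor orbital of the sulfine should be concentrated on the carbon terminus. It expected the cyclopentyl group to add a little further electron release. The forecaster concluded that C3-C6 should be well advanced at the saddle point, and it expected O8-C9 to trail. The forecaster argued that the negatively charged oxygen would be a weaker donor toward a carbon of a symmetric alkyne, and it mistakenly held that C9 would become electrophilic only once the first bond had polarised the triple bond, whereas C9 is electrophilic from the start, and donation to C6 would make C9 less so. The forecaster assigned a distance to each contact, and it expected the carbon-carbon distance to be the shorter of the two.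

For the barrier, the forecaster reasoned that the triple bond would have to bend considerably out of linearity. It argued that the loss of translational and rotational freedom should add an entropic cost on top of the electronic barrier, and it reasoned from both to a figure for the free energy. The forecaster judged that the unequal progress of the two bonds would keep the saddle point from being very early, and it concluded that the transition state would be central.

The calculation locates a saddle point with a single imaginary frequency of 318i cm-1. The path has a single stage. The optimised structure has C3-C6 at 2.39 Å at the transition state. The forecast of 2.15 Å for C3-C6 was 0.24 Å too short. On the oxygen side the saddle point shows O8-C9 at 2.01 Å. The forecast of 2.50 Å for O8-C9 was 0.49 Å too long. At the far end of the path stand C3-C6 at 1.52 Å at the product end of the path and O8-C9 at 1.34 Å.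

Distances alone leave open how far each bond has come, and a second measure is needed for that. The charges are IAO charges and the bond orders are of Wiberg's kind, in the IAO basis, at B3LYP-D3(BJ)/def2-SVP. The two new contacts show a bond order of 0.26 for C3-C6 at the transition state and a bond order of 0.34 for O8-C9. The three other bonds in play show a bond order of 1.42 for C3-S4, a bond order of 2.42 for C6-C9 and a bond order of 1.14 for O8-S4. C3-C6 has covered 26% of the way to its product bond order, and O8-C9 has covered 30% of the way to its product bond order. On average the two forming bonds stand at 28% of their change in bond order, with a synchronicity of 0.93 at the transition state. The blind forecast that the transition state would be central does not hold: the saddle point is early.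

The next question concerns electrons passing between the two molecules. At the saddle point, partner A has given up 0.13 e of charge at the transition state, and partner B has taken up 0.13 e of charge at the transition state. The separated molecules offer their frontier orbitals for comparison. Partner A has the HOMO of partner A at -6.6 eV at B3LYP-D3(BJ)/def2-SVP and the LUMO of partner A at -1.9 eV at B3LYP-D3(BJ)/def2-SVP. Partner B has the HOMO of partner B at -9.6 eV at B3LYP-D3(BJ)/def2-SVP and the LUMO of partner B at -1.3 eV at B3LYP-D3(BJ)/def2-SVP. Between the two molecules, the gap from the HOMO of partner B to the LUMO of partner A at B3LYP-D3(BJ)/def2-SVP, 7.7 eV, is larger than the gap from the HOMO of partner A to the LUMO of partner B at B3LYP-D3(BJ)/def2-SVP, 5.3 eV.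

That leaves the energetics. For these, unless something else is named, an energy here is a free energy (harmonic, 1 atm) at ωB97M-V/def2-TZVP on geometries from B3LYP-D3(BJ)/def2-SVP in the gas phase, and a barrier is counted from the separated molecules. The overall step carries a reaction energy of -42.0 kcal/mol in free energy (harmonic, 1 atm) between the separate, relaxed molecules of the two sides at ωB97M-V/def2-TZVP//B3LYP-D3(BJ)/def2-SVP in the gas phase. At the saddle point, the 9.9 kcal/mol of electronic energy to distort partner A, the 12.5 kcal/mol of electronic energy to distort partner B and the electronic interaction energy of -20.2 kcal/mol between them add up to the barrier of 2.2 kcal/mol in electronic energy above the separated molecules at B3LYP-D3(BJ)/def2-SVP in the gas phase. The step then has a barrier in free energy (harmonic, 1 atm) above the separated molecules at ωB97M-V/def2-TZVP//B3LYP-D3(BJ)/def2-SVP in the gas phase that comes to 28.0 kcal/mol. The blind forecast of 25.0 kcal/mol for the barrier in free energy (harmonic, 1 atm) above the separated molecules at ωB97M-V/def2-TZVP//B3LYP-D3(BJ)/def2-SVP in the gas phase was 3.0 kcal/mol too low.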